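The ring in which the bonds change has five atoms, and the reaction as drawn for the methyl member names them: `C1C[N+:3]([O-:4])=[CH:5]C1.C/[CH:7]=[CH:1]/C>>C[C@@H:7]1[C@@H:5]2CCC[N:3]2[O:4][C@H:1]1C`. C5, N3 and O4 belong to `[O-:4][N+:3]1=[CH:5]CCC1`, C7 and C1 to the alkene `C/[CH:7]=[CH:1]/C`. Two bonds form, C5-C7 and O4-C1, and the ring closes; C7-C1 and C5-N3 each drop to a single bond. The nitro member takes the alkene `C/[CH:1]=[CH:7]/[N+](=O)[O-]` in place of that partner and ends at `C[C@H:1]1[O:4][N:3]2CCC[C@@H:5]2[C@@H:7]1[N+](=O)[O-]`. C1 carries a methyl group in both members. In the methyl member C7 carries a methyl group as well; in the nitro member it carries a nitro group. The varied group stands directly on an atom that gains a bond, at the carbon end of C5-C7 that comes from the alkene.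

What does this one change do to the barrier? What does it do at the transition state to the two new bonds, the one at C7 and the one at its neighbour C1?

As a convention for all that comes, energies are given in electronic energy at ωB97M-V/def2-TZVP//B3LYP-D3(BJ)/def2-SVP in the gas phase and a barrier is counted from the separated molecules, unless something else is named. In the calculation, from the methyl member to the nitro member the barrier in electronic energy above the separated molecules at ωB97M-V/def2-TZVP//B3LYP-D3(BJ)/def2-SVP in the gas phase goes down by 14.0 kcal/mol, from 14.5 kcal/mol to 0.5 kcal/mol.

Now the two transition states, the nitro member's being the endo one. For the bonds and atoms in them, the charges are IAO charges and the bond orders are of Wiberg's kind, in the IAO basis, at B3LYP-D3(BJ)/def2-SVP. How has C5-C7, the bond at the carbon that carries the group, come along? The share of its change in bond order that C5-C7 has made at the transition state of the methyl member, 42%, is larger than that at the transition state of the nitro member, 32%. And O4-C1, the bond at the neighbouring carbon? The share of its change in bond order that O4-C1 has made at the transition state of the nitro member, 55%, is larger than that at the transition state of the methyl member, 39%. Set side by side inside one member, at the transition state of the methyl member, C5-C7 and O4-C1 are about equally far along, and at the transition state of the nitro member, C5-C7 is less advanced than O4-C1. Along the path, the transition state is central in both members.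

Where does each step end? For the two products, the reaction energy in electronic energy between the separate, relaxed molecules of the two sides at ωB97M-V/def2-TZVP//B3LYP-D3(BJ)/def2-SVP in the gas phase for the methyl member, -33.0 kcal/mol, and that for the nitro member, -33.2 kcal/mol, are about the same.

Then the charges on the reacting atoms, taken one atom at a time. At C7, the atom that carries the group, the charge on C7 at the transition state of the methyl member, -0.18 e, and that at the transition state of the nitro member, -0.20 e, are about the same. At C5, across the new bond from C7, the charge on C5 at the transition state of the methyl member, -0.04 e, is more negative than that at the transition state of the nitro member, 0.00 e. At C1, the charge on C1 at the transition state of the nitro member, 0.01 e, is more positive than that at the transition state of the methyl member, -0.05 e. At O4, on the oxygen end of O4-C1, the charge on O4 at the transition state of the nitro member, -0.38 e, is more positive than that at the transition state of the methyl member, -0.44 e.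

Does the charge on O4 at the transition state go along with the barrier in this pair?

In this pair the lower barrier in electronic energy above the separated molecules at ωB97M-V/def2-TZVP//B3LYP-D3(BJ)/def2-SVP in the gas phase goes with the less negative charge on O4 at the transition state.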